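The forecaster could see the structures, the bonds that change, the level and the medium. It could see no number of the calculation: no energy, no length, no bond order.

What do the structures show? The step as drawn is `CC[N+:5](=[CH2:7])[O-:3].C[C:4](C)=[CH:1]C(F)F>>CC[N:5]1[CH2:7][C:4](C)(C)[C@@H:1](C(F)F)[O:3]1`.

As drawn, from left to right, this step is a 1,3-dipolar cycloaddition of a nitrone to an alkene.

Partner A is `[CH2:7]=[N+:5]([O-:3])CC`, which bears O3, N5 and C7, and partner B is `C[C:4](C)=[CH:1]C(F)F`, which bears C1 and C4.

In partner A, C7 is a methylene end doubly bonded to N5. N5 also bears an ethyl group and O3, and it carries the formal positive charge, while O3 carries the formal negative one. In partner B, C4 carries two methyl groups, and C1 carries the difluoromethyl group and one hydrogen. C7-C4 and O3-C1 are the two new bonds. C7-N5 drops to a single bond, and C4-C1 drops to a single bond as well. The product holds a ring of five atoms: O3, N5, C7, C4 and C1.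

How should the two forming bonds compare at the transition state? The forecaster reasoned that the difluoromethyl group would draw electron density away from C1. It took that carbon for the alkene's electrophilic end, probably wrongly, since that end is more likely C4, and on that premise expected the oxygen end of partner A to be pulled toward C1, so that O3-C1 should be the shorter of the two. The forecaster thought that the two methyl groups on C4 would hinder the approach of C7, so that C7-C4 should stay the longer bond.

How high should the barrier be? The forecaster judged that the two methyl groups and the substituted alkene would push the barrier up. It reasoned that the difluoromethyl group would pull the barrier down a little. From these two opposing effects it arrived at a single estimate.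

Where on the path should the transition state lie? The forecaster reasoned that the forming bonds would remain stretched. It assumed that neither framework would be distorted much. It concluded that the transition state should be early.

Now to the calculation, and to the shape of the path. The path runs in one stage.

Where does the new carbon-carbon bond stand at the saddle point? The optimised structure has C7-C4 measuring 2.10 Å at the transition state. The forecast of 2.32 Å for C7-C4 turned out 0.22 Å too long.

And the new carbon-oxygen bond? The same structure has O3-C1 measuring 2.13 Å. The forecast of 2.08 Å for O3-C1 turned out 0.05 Å too short, which counts as a hit.

What do these bonds reach in the product? The finished ring has C7-C4 measuring 1.54 Å at the product end of the path, beside O3-C1 measuring 1.42 Å.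

How far have the bonds come at the saddle point? The charges are IAO charges and the bond orders are of Wiberg's kind, in the IAO basis, at B3LYP-D3(BJ)/def2-SVP. The two new bonds show a C7-C4 bond order of 0.44 at the transition state and an O3-C1 bond order of 0.35. Among the bonds already present, the same structure has a C7-N5 bond order of 1.33, a C4-C1 bond order of 1.42 and an N5-O3 bond order of 1.22. C7-C4 has made 45% of its change in bond order. O3-C1 has made 36% of its change in bond order. The two forming bonds have made 40% of their change in bond order on average, and the structure has a synchronicity of 0.89 at the transition state. The blind forecast that the transition state would be early does not hold: the transition state is central.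

Energies come next. The setting, unless another is named: electronic energy, ωB97M-V/def2-TZVP//B3LYP-D3(BJ)/def2-SVP, the gas phase, with a barrier measured from the separated molecules.

What does it cost to bring the two partners into their shapes at the saddle point? The electronic distortion energy of partner B at B3LYP-D3(BJ)/def2-SVP in the gas phase, 12.8 kcal/mol, is smaller than that of partner A, 15.5 kcal/mol. Against these costs stands an electronic interaction energy of -20.9 kcal/mol between the two distorted partners at the transition state at B3LYP-D3(BJ)/def2-SVP in the gas phase.

How far apart are the two ends of the step? Between them lies a -34.3 kcal/mol reaction energy in electronic energy between the separate, relaxed molecules of the two sides at ωB97M-V/def2-TZVP//B3LYP-D3(BJ)/def2-SVP in the gas phase.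

What does a continuum medium do to the climb? At B3LYP-D3(BJ)/def2-SVP, in electronic energy, the SMD (solvation model based on density) continuum model of toluene in place of the gas phase raises the barrier, counted from the separated molecules, by 2.2 kcal/mol. At B3LYP-D3(BJ)/def2-SVP, in electronic energy, the SMD (solvation model based on density) continuum model of acetonitrile in place of the gas phase raises the barrier, counted from the separated molecules, by 3.1 kcal/mol.

How high is the climb itself, level by level? The barrier in electronic energy above the separated molecules in the gas phase, always with the saddle point and the minima on both sides as optimised at B3LYP-D3(BJ)/def2-SVP, comes to 7.3 kcal/mol at B3LYP-D3(BJ)/def2-SVP, 16.3 kcal/mol at B3LYP/6-31G(d), 6.0 kcal/mol at PBE0-D3(BJ)/def2-SVP, 13.4 kcal/mol at ωB97X-D/6-311+G(d,p) and 13.7 kcal/mol at ωB97M-V/def2-TZVP. The blind forecast of 15.5 kcal/mol for the barrier in electronic energy above the separated molecules at ωB97M-V/def2-TZVP//B3LYP-D3(BJ)/def2-SVP in the gas phase turned out 1.8 kcal/mol too high, which counts as a hit.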